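`C[C:5]#[N+:2][CH2-:4].CS[CH:9]=[CH2:3]`

Two bonds have to be made here, C5-C3 and C4-C9, and as drawn no bond is broken outright. The partners are `C[C:5]#[N+:2][CH2-:4]` and `CS[CH:9]=[CH2:3]`. In the three-atom partner C4 is a methylene end with a formal negative charge, N2 carries the formal positive charge, and C5 bears a methyl group and is triply bonded to N2. In the alkene C9 carries the methylthio group and C3 is the unsubstituted end. C3-C9 drops to a single bond once both of its carbons have found a new neighbour. The product `CS[C@@H:9]1[CH2:4][N:2]=[C:5](C)[CH2:3]1` is a five-membered ring in which N2 is doubly bonded to C5, and the sulfur substituent sits on the carbon next to C4.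

For anyone planning to quote a barrier for this ring closure, the practical questions are plain ones. How high is the barrier at the level that supplied the geometries? What does each other level say when it is handed those same structures? And how wide is the spread among them?

A word on the bookkeeping comes before any energy: barriers are counted from the separated molecules; unless something else is named they are given in electronic energy, in the gas phase, at B3LYP-D3(BJ)/def2-SVP. The saddle point and the minima on both sides were optimised at B3LYP-D3(BJ)/def2-SVP, and every other level is a single point on those structures.

At the geometry's own level the approach of the two molecules costs a 5.8 kcal/mol barrier in electronic energy above the separated molecules at B3LYP-D3(BJ)/def2-SVP in the gas phase. With the next level in the series the computed value is a 12.6 kcal/mol barrier in electronic energy above the separated molecules at B3LYP/def2-SVP//B3LYP-D3(BJ)/def2-SVP in the gas phase. Turning to the other hybrid, the calculation finds a 4.5 kcal/mol barrier in electronic energy above the separated molecules at PBE0-D3(BJ)/def2-SVP//B3LYP-D3(BJ)/def2-SVP in the gas phase. The final level in the series returns a 5.9 kcal/mol barrier in electronic energy above the separated molecules at PBE0-D3(BJ)/def2-TZVP//B3LYP-D3(BJ)/def2-SVP in the gas phase.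

The reaction energies get a paragraph of their own. The ring closure comes with a reaction energy of -70.6 kcal/mol in electronic energy between the separate, relaxed molecules of the two sides at B3LYP-D3(BJ)/def2-SVP in the gas phase. The second level has a reaction energy of -62.8 kcal/mol in electronic energy between the separate, relaxed molecules of the two sides at B3LYP/def2-SVP//B3LYP-D3(BJ)/def2-SVP in the gas phase. Next stands a reaction energy of -80.7 kcal/mol in electronic energy between the separate, relaxed molecules of the two sides at PBE0-D3(BJ)/def2-SVP//B3LYP-D3(BJ)/def2-SVP in the gas phase. The fourth entry is a reaction energy of -76.9 kcal/mol in electronic energy between the separate, relaxed molecules of the two sides at PBE0-D3(BJ)/def2-TZVP//B3LYP-D3(BJ)/def2-SVP in the gas phase.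

Now the shifts in the barrier, in the same order of levels. Set against B3LYP-D3(BJ)/def2-SVP, B3LYP/def2-SVP//B3LYP-D3(BJ)/def2-SVP raises the barrier, counted from the separated molecules, by 6.8 kcal/mol, both in electronic energy in the gas phase. Set against B3LYP-D3(BJ)/def2-SVP, PBE0-D3(BJ)/def2-SVP//B3LYP-D3(BJ)/def2-SVP lowers the barrier, counted from the separated molecules, by 1.3 kcal/mol, both in electronic energy in the gas phase. Set against B3LYP-D3(BJ)/def2-SVP, PBE0-D3(BJ)/def2-TZVP//B3LYP-D3(BJ)/def2-SVP moves the barrier, counted from the separated molecules, by 0.1 kcal/mol, which counts as about the same, both in electronic energy in the gas phase.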